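Reading off the structures: in `COC/[C:9](C)=[S+:5]/[O-:6]`, C9 carries a methyl group and a methoxymethyl group and is double-bonded to S5, and S5 is bonded to O6. The formal charges as drawn are plus on S5 and minus on O6. Across the C9-S5 double bond, the methoxymethyl group is drawn trans to O6 and the methyl group cis to it. S5 and O6 carry no other groups.

The partner is `FC(F)(F)[C:4]#[CH:7]`, a three-carbon alkyne. C4 carries the trifluoromethyl group, C7 carries a hydrogen, and a triple bond joins the two. One end of the triple bond is therefore substituted and the other is terminal.

The whole change as drawn is `COC/[C:9](C)=[S+:5]/[O-:6].FC(F)(F)[C:4]#[CH:7]>>COC[C@:9]1(C)[S:5][O:6][C:4](C(F)(F)F)=[CH:7]1`. C9-C7 forms and O6-C4 forms, so two new bonds join the two molecules. C9-S5 drops to a single bond, and the triple bond C7-C4 appears as a double bond in the product. S5 stays joined to O6, and the drawn formal charges are gone.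

The product `COC[C@:9]1(C)[S:5][O:6][C:4](C(F)(F)F)=[CH:7]1` is a neutral five-membered ring. Going round it, C9 is joined to S5, S5 to O6, O6 to C4, C4 to C7, and C7 back to C9. C9 is now a ring carbon with four different neighbours, drawn with a defined configuration: S5, C7, the methyl group and the methoxymethyl group. C4 keeps the trifluoromethyl group and now has O6 as a neighbour. C7 keeps its hydrogen. The ring's one carbon-carbon double bond lies between C4 and C7, and S5 and O6 are the two neighbouring heteroatoms of the ring.

As drawn, this reaction is a 1,3-dipolar cycloaddition of a sulfine (a thiocarbonyl oxide) to an alkyne; a card of that class is counted over 43 such reactions that we have computed ourselves, each with a path that joins its two ends; all of them are computed here along the path that bonds the substituted carbon of the alkyne to the oxygen end of the dipole, and vary in the group trans to the oxygen on the thiocarbonyl S-oxide's methyl-bearing carbon and in the group on the triple bond. Energies are electronic energies at ωB97M-V/def2-TZVP//B3LYP-D3(BJ)/def2-SVP in the gas phase; a barrier counts from the separated molecules. Eight of ten barriers of the card lie between 18.5 kcal/mol and 23.8 kcal/mol; the median is 21.2 kcal/mol. With each member left out in turn, the median of the others misses its barrier by 1.7 kcal/mol on the mean and comes within two kcal/mol for 60% of them. The card's estimate for this reaction, made without it, comes to 21.0 kcal/mol. The barrier from the calculation itself is 21.8 kcal/mol. This barrier lies inside the span in which eight of ten of the card's barriers lie. The estimate is 0.8 kcal/mol too low; this miss is smaller than the card's mean error, 1.7 kcal/mol. At the saddle point, C9-C7: between 2.06 Å and 2.26 Å in eight of ten of the card's reactions, 2.11 Å by the card's estimate, 2.26 Å in the calculation; O6-C4: between 2.08 Å and 2.44 Å in eight of ten of the card's reactions, 2.28 Å by the card's estimate, 2.12 Å in the calculation. As judged by how far its bonds have changed, the saddle point is early.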